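In `CC(C)/[CH:9]=[S+:3]/[O-:8].FC(F)(F)[C:7]#[CH:1]>>CC(C)[C@H:9]1[S:3][O:8][CH:1]=[C:7]1C(F)(F)F`, C9 carries one hydrogen and an isopropyl group, and it is double-bonded to S3, which is joined to O8. As drawn, S3 has a formal positive charge and O8 a formal negative charge. The alkyne `[CH:1]#[C:7]C(F)(F)F` has the trifluoromethyl group on C7 and a hydrogen on C1. The second member has the 4-methoxyphenyl group on C9, as in `COc1ccc(/[CH:9]=[S+:3]/[O-:8])cc1`, and everything else stays the same. The varied group sits directly on an atom that gains a bond. C9-C7 forms at that end of the chain and O8-C1 forms at the oxygen end, giving the five-membered ring of `CC(C)[C@H:9]1[S:3][O:8][CH:1]=[C:7]1C(F)(F)F`. In the drawing, C9-S3 drops to a single bond and the triple bond C7-C1 becomes a double bond.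

From the structures, the aryl ring would conjugate with the carbon-sulfur double bond and would give up much of that conjugation at the transition state. The forecaster expected this loss to outweigh the orbital gain from the para methoxy donor. The forecaster reasoned that O8 would be the nucleophilic end toward C1, and it thought the influence of the methoxy group would be indirect. The forecaster concluded that the isopropyl member should have the lower barrier, and it also estimated the gap between the two.

The level is ωB97M-V/def2-TZVP//B3LYP-D3(BJ)/def2-SVP in the gas phase and the energies are given in electronic energy, unless something else is named; a barrier is counted from the separated molecules. The blind forecast that the isopropyl member would have the lower barrier does not hold: the barrier in electronic energy above the separated molecules at ωB97M-V/def2-TZVP//B3LYP-D3(BJ)/def2-SVP in the gas phase for the isopropyl member, 16.2 kcal/mol, is higher than that for the 4-methoxyphenyl member, 14.0 kcal/mol. On the size of the gap, the blind forecast of 2.5 kcal/mol for the gap by which the isopropyl member would lie below the other, both barriers taken in electronic energy above the separated molecules at ωB97M-V/def2-TZVP//B3LYP-D3(BJ)/def2-SVP in the gas phase, came out 4.7 kcal/mol too large. Going from the isopropyl group on C9 to the 4-methoxyphenyl group, the barrier in electronic energy above the separated molecules at ωB97M-V/def2-TZVP//B3LYP-D3(BJ)/def2-SVP in the gas phase of the 4-methoxyphenyl member lies 2.2 kcal/mol below that of the isopropyl member.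

The varied group stands on C9, and the bonds to ask about are the two that form, C9-C7 at that atom and O8-C1 at the oxygen end. Charges are IAO charges and bond orders are Wiberg bond orders in the IAO basis, at B3LYP-D3(BJ)/def2-SVP. Of these two forming bonds, O8-C1 and C9-C7 are about equally far along at the transition state of the isopropyl member. How evenly do the bonds change in each member? The synchronicity at the transition state of the isopropyl member, 0.96, is larger than that at the transition state of the 4-methoxyphenyl member, 0.90. For the position on the path, the transition state is early in both members. The two members are about the same in the mean share of their change in bond order that the two forming bonds have made, the charge on C9, the charge on O8, the charge on C7 and the charge on C1, all at the transition state. Where does the step end? The reaction energy in electronic energy between the separate, relaxed molecules of the two sides at ωB97M-V/def2-TZVP//B3LYP-D3(BJ)/def2-SVP in the gas phase for the isopropyl member, -61.2 kcal/mol, is lower than that for the 4-methoxyphenyl member, -58.9 kcal/mol. One pair of barriers remains: the barrier in electronic energy above the separated molecules at B3LYP-D3(BJ)/def2-SVP in the gas phase for the isopropyl member, 5.0 kcal/mol, is higher than that for the 4-methoxyphenyl member, 3.9 kcal/mol.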